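Groups at the reacting atoms, straight off the drawing: `FC(F)(F)c1ccc([N:2]=[N+:1]=[N-:4])cc1.c1cc([C:7]#[CH:8])ccn1>>FC(F)(F)c1ccc(-[n:2]2[n:1][n:4][cH:8][c:7]2-c2ccncc2)cc1`. The step drawn here, read from left to right, is a 1,3-dipolar cycloaddition of an azide to an alkyne.

On the left, the azide: a chain of three nitrogens, N2, N1 and N4, attached to a benzene ring through N2. That ring carries a trifluoromethyl group para to N2. In the drawing N1 has the formal plus charge and N4 the formal minus charge, and N4 is the open end of the chain, bonded to N1 alone. Also on the left, the alkyne, attached to a pyridine ring. C7 is the internal alkyne carbon, bonded to the ring carbon para to the pyridine nitrogen. C8 is the terminal alkyne carbon and carries one hydrogen.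

On the right, one molecule, with a five-membered ring of N2, N1, N4, C8 and C7: a triazole, three nitrogens in a row and two carbons. Two bonds are new: N2-C7 forms and N4-C8 forms. N2, the nitrogen bearing the benzene ring, is now bonded to C7, the carbon bearing the pyridine ring, and these two rings stand on neighbouring atoms of the triazole. No bond between labelled atoms breaks in the drawing. C7-C8, a triple bond on the left, and N1-N2 and N1-N4, double bonds on the left, appear on the right as ring bonds of the triazole. The product is drawn with no formal charges.

One set of geometries, optimised at B3LYP-D3(BJ)/def2-SVP, serves both levels; a reaction energy is the difference between the separate, relaxed molecules of the two sides; electronic energies in the gas phase are used throughout. This step's reaction energy reads -69.0 kcal/mol at B3LYP-D3(BJ)/def2-SVP and -61.8 kcal/mol at B3LYP-D3(BJ)/def2-TZVP; the shift is +7.2 kcal/mol. Among the 427 steps counted for this class, the shift has its median at +8.2 kcal/mol; +7.1 kcal/mol to +9.3 kcal/mol holds eight of ten; this step is among those counted and lies inside that span. As to a further step of the class, add 8.2 kcal/mol to the value at B3LYP-D3(BJ)/def2-SVP, and the result estimates its reaction energy at B3LYP-D3(BJ)/def2-TZVP, with a margin of 1.1 kcal/mol, that span's farthest reach from its median; the margin is on the shift between the two levels alone, not on how accurate either level is. For this step the rule yields -69.0 kcal/mol plus 8.2 kcal/mol, that is -60.8 kcal/mol, where B3LYP-D3(BJ)/def2-TZVP gives -61.8 kcal/mol; 1.0 kcal/mol apart, inside the margin.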